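`C[C@@:5]12[CH:3]=[CH:4][C@@H:10]([C:7](=O)[O:9]1)[CH:1]=[C:2]2C(F)(F)F>>C[c:5]1[cH:3][cH:4][cH:10][cH:1][c:2]1C(F)(F)F.O=[C:7]=[O:9]`

`CO[C:2]1=[CH:1][C@@H:10]2[CH:4]=[CH:3][C@@:5]1(C)[O:9][C:7]2=O>>CO[c:2]1[c:5](C)[cH:3][cH:4][cH:10][cH:1]1.O=[C:7]=[O:9]`

The pair shown is made of two reactions of a single class: from left to right as drawn, a retro-Diels-Alder loss of carbon dioxide from the bicyclic adduct of a 2-pyrone and an alkyne each time.

The trifluoromethyl member and the methoxy member share one left-hand core. A six-membered carbocycle runs through C1, C2, C5, C3, C4 and C10, with double bonds at C1-C2 and C3-C4. C5 and C10 are its bridgeheads, spanned by a bridge of C7 and O9: C7 is bonded to C10 and carries a carbonyl oxygen, O9 is bonded to C5, and C5 bears a methyl group. The right-hand side of each reaction holds two separate molecules, a substituted benzene and carbon dioxide. Two bonds break, C10-C7 and C5-O9, and these are the two links between the bridge and the carbocycle. O9-C7 rises to a double bond, which gives carbon dioxide as C7 with its two oxygens. The six ring carbons remain one ring, now a benzene ring, and no new bond joins atoms that were apart on the left-hand side. The one changed group stands on C2: a trifluoromethyl group in the trifluoromethyl member, a methoxy group in the methoxy member. On the left-hand side, C2 has no bond that breaks and is directly bonded to C5, an end of the breaking C5-O9. On the right-hand side, the group stands on the benzene ring, on the carbon beside the methyl-bearing C5.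

The structures of reactants and products were optimised once, in the gas phase, and both media use them; for both members the reaction energy is taken between the separate, relaxed molecules of the two sides, right-hand side less left-hand side; neither the kind of energy nor the level changes: each number is an electronic reaction energy at B3LYP-D3(BJ)/def2-SVP; a difference of 1.0 kcal/mol or less is too close to call; above that, the lower reaction energy is the more negative or less positive one. Taken in the gas phase, the reaction energy is -46.7 kcal/mol in the trifluoromethyl member's case and -45.3 kcal/mol in the methoxy member's: the trifluoromethyl member is lower in reaction energy by 1.4 kcal/mol. For the reaction energy in a conductor-like polarizable continuum model of toluene the calculation returns -45.1 kcal/mol for the trifluoromethyl member and -43.7 kcal/mol for the methoxy member; the two differ by 1.4 kcal/mol, with the trifluoromethyl member the lower. The difference, the methoxy member's reaction energy less the trifluoromethyl member's, is what a formal exchange would cost or give: the methoxy member's reaction forwards together with the trifluoromethyl member's backwards. On going from the gas phase to the conductor-like model of toluene the reaction energy of the trifluoromethyl member shifts by +1.6 kcal/mol, the one of the methoxy member by +1.6 kcal/mol: the difference stays at +1.4 kcal/mol, the same to the tenth. For 326 pairs from 245 reactions of the class, one reaction energy shifts by 1.6 kcal/mol and a pair's difference by 0.1 kcal/mol (median sizes); in eight pairs out of ten the difference changes by 0.3 kcal/mol at most; ranking is possible in the gas phase for 247 pairs: in the conductor-like model of toluene the ranking comes out the same in 239, opposite in none, too close to call in 8; that count includes this pair. On a further pair from this class, the difference in the conductor-like model of toluene can be put equal to the one in the gas phase, a rule that is off by 0.3 kcal/mol or less eight times out of ten; the lower member stays the lower in 239 of 247 pairs that can be ranked; single reaction energies are shifted at least twice as much, 1.6 kcal/mol against 0.1 kcal/mol in the median; agreement between the two settings is counted; the accuracy of the continuum model is a separate matter. In this pair the difference is the same to the tenth at both settings, within the rule's 0.3 kcal/mol; the trifluoromethyl member stays the lower member, in the gas phase and in the conductor-like model of toluene.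

How often such an estimate holds was counted on some computed cases of the class; for further cases it may hold less often.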